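Bonds to make and break, labels as in `O(c1c(c2c(c(C)c(o2)/[CH:4]=[N:10]\c2ccc(cc2)F)c(OC)c1)C#N)C.C1[CH:11]=[C:6](CCO1)[N:7]1[C@@H](CCC1)[C:8]([OH:3])=O>>c1(OC)cc(OC)c(C#N)c2oc(c(c21)C)[C@H:4]([C@H:11]1/[C:6](=[N+:7]2\CCC[C@H]2[C:8]([O-:3])=O)CCOC1)[NH:10]c1ccc(F)cc1`: C4-C11 forms, N10-H3 forms, H3-O3 breaks. Reading the left side for my later self: C4 is the imine carbon of the substrate, double-bonded to N10, and N10 carries the fluorophenyl ring. C11 is the ring CH of the pyranone proline enamine, double-bonded to C6, and C6 bears N7 of the proline ring. H3 is bonded to O3, in the carboxylic acid group. Reading across to the right side: C4-N10 falls to a single bond, C6-C11 becomes a single bond and N7-C6 becomes a double bond. The product has a formal plus charge on N7 and a formal minus charge on O3.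

The drawing shows an addition of a proline enamine to an imine.

Open for me: how high is the saddle point of this step? How much does that number move with the kind of energy? And what is it measured against?

One setting for the numbers: the measure is gas-phase electronic energy, from the separate molecules, except where stated. The origin of energies and structures is OrbMol v2, which is a neural network potential.

For the saddle point of this step, the computation gives a barrier that comes to 4.7 kcal/mol in electronic energy above the separated molecules. The path was traced from a single starting conformer.

Now the kind of energy, beginning from that bare electronic energy. In the treatment of low modes after Grimme, each vibration's entropy lies between that of a harmonic oscillator and that of a free rotor, the softer the vibration the closer to the rotor, while zero-point energy and enthalpy stay harmonic. Free energy is the next kind here, and its count gives a barrier that comes to 21.8 kcal/mol in free energy (298 K and 1 atm, low modes treated after Grimme) above the separate molecules. Free energy instead of electronic energy lifts the barrier from the separated molecules by 17.1 kcal/mol.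

On to the last question, the reference. The two molecules can be taken apart, as so far, or held as one associated pair. From the partners' complex the electronic barrier is 14.0 kcal/mol higher than from the isolated molecules. The calculation now shows a barrier that comes to 18.7 kcal/mol in electronic energy above the two partners' complex. The same saddle point carries a barrier that comes to 19.7 kcal/mol in free energy above the complex of the two partners.

The step has a reaction energy that comes to -1.1 kcal/mol in electronic energy from start to end of the path (counted from the reactants' complex, not from the isolated molecules). The potential approximates ωB97M-V/def2-TZVPD. To match DFT on steps of this kind, the energy of the saddle point was lowered by three tenths of a kcal/mol.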